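`O=[c:3]1[o:8][n:7][c:2](-[c:1]2ccc(C(F)F)cc2)[o:4]1`

The starting material is a five-membered ring of two carbons, two oxygens and one nitrogen. As drawn, the ring runs from C3 through O8, N7, C2 and O4 back to C3. C3 carries an exocyclic carbonyl oxygen and stands between the ring oxygens O4 and O8. N7 is bonded to O8 and to C2. C2 carries an aryl group through its ipso carbon C1, so the aryl group stands directly on a reacting atom, next to both N7 and O4. Para to C1 on that benzene ring stands a difluoromethyl group, which holds no labelled atom.

The reaction as drawn is `O=[c:3]1[o:8][n:7][c:2](-[c:1]2ccc(C(F)F)cc2)[o:4]1>>O=[C:3]=[O:8].FC(F)c1cc[c:1]([N:7]=[C:2]=[O:4])cc1`. On the right stand two molecules: carbon dioxide, built from C3, O8 and the exocyclic oxygen, and an aryl isocyanate, in which N7 is bonded to C1 and C2, and C2 to O4. Every ring atom reappears on the right, and the ring itself is gone. C3 and O8 leave with the exocyclic oxygen, and C2, O4 and N7 stay with the aryl group.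

Reading the labels across the arrow gives the changes. C1-C2 breaks and C1-N7 forms, so the aryl group ends on nitrogen in place of carbon. C1 keeps its two neighbours in the benzene ring and exchanges C2 for N7 as its third partner. In the ring, N7-O8 breaks and C3-O4 breaks, which separates the atoms of carbon dioxide from those of the isocyanate. C2-O4 rises to a double bond, and O8-C3 rises to a double bond. N7 starts bonded to O8 and C2 and ends bonded to C1 and C2. Three bonds break and one forms, all in the same step.

Energies are electronic, at B3LYP-D3(BJ)/def2-SVP; the barrier is counted from the minimum at the reactant end of the path; each number in a solvent rests on single points at the gas-phase geometries and is set against the gas phase; 0.5 kcal/mol or less counts as about the same. For this step the calculation finds a barrier of 42.4 kcal/mol in the gas phase. For acetonitrile, the conductor-like model lowers the barrier by 0.4 kcal/mol; SMD lowers it by 0.5 kcal/mol: both count as about the same as in the gas phase. For toluene, the conductor-like model lowers the barrier by 0.2 kcal/mol; SMD lowers it by 0.1 kcal/mol: both count as about the same as in the gas phase. Acetonitrile and toluene leave the barrier about where the other does, 0.2 kcal/mol apart, both in the conductor-like model. By charge is meant the IAO charge. The labelled atoms are the ipso carbon C1 and the ring atoms C2, C3, O4, N7 and O8; at them C1-N7 forms, C1-C2, N7-O8 and C3-O4 break, and C2-O4 and O8-C3 rise to double bonds. Signs aside, the labelled atoms bear 0.36 e more charge at the transition state than at the reactant end of the path. Take 100 steps computed alike whose labelled atoms bear over 0.10 e more charge, signs aside, at the transition state: acetonitrile in the conductor-like model lowers the barrier in 64 of them, leaves it about the same in 20 and raises it in 16; this step is among the 20 with about the same barrier; in SMD acetonitrile leaves this step's barrier about the same.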